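I start with what is drawn. The diene is `FC(F)(F)/[CH:5]=[CH:4]/[CH:1]=[CH2:6]`. The trifluoromethyl group sits on C5, at one end of the diene. The other end, C6, is a bare methylene end. C4 and C1 stand between them and carry only hydrogen. The partner is `N#Cc1cccc([CH:8]=[O:7])c1`. C8 is the aldehyde carbon. It carries the ring with the cyano group, and O7 carries nothing else. The cyano group sits on the ring and on no reacting atom.

Now the fork. I can pair the ends in two ways. In the ortho pairing, C5-C8 and C6-O7 form. In the meta pairing, C6-C8 and C5-O7 form. Each pairing comes in an endo and an exo form, and I count four paths. I write one out, the endo ortho path: `FC(F)(F)/[CH:5]=[CH:4]/[CH:1]=[CH2:6].N#Cc1cccc([CH:8]=[O:7])c1>>N#Cc1cccc([C@@H:8]2[C@H:5](C(F)(F)F)[CH:4]=[CH:1][CH2:6][O:7]2)c1`. The reacting atoms form a ring of six atoms at each transition state. Whichever pairing I take, C8-O7 drops to a single bond. C4-C1 rises to a double bond. C5-C4 and C1-C6 drop to single bonds.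

The forecaster reasoned that the trifluoromethyl group would pull density from C5 and would leave C6 as the nucleophilic end, which is probably mistaken, as such a group tends to draw the π density toward C5 and make C6 the more electrophilic end. It reasoned that C8 would be the electrophilic end of the aldehyde. From those premises, the forecaster judged that joining C6 to C8 and C5 to O7 would pair the polarities well. It thought that joining the supposedly depleted C5 to C8 would be a mismatch. The forecaster thought that the ortho paths would also suffer from the aryl-bearing carbon standing beside the carbon with the trifluoromethyl group. The forecaster expected that both meta paths would lie below both ortho paths. The forecaster reasoned that endo would lie below exo in the meta pair, with the aryl ring gaining a stabilizing contact. The forecaster reasoned that exo would lie below endo in the ortho pair, with the two groups on adjacent carbons.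

Energies now. Unless something else is named, barriers are counted from the separated molecules and given in electronic energy, in the gas phase, at ωB97M-V/def2-TZVP//B3LYP-D3(BJ)/def2-SVP. The blind forecast that the barriers would rise in the order the endo meta path, the exo meta path, the exo ortho path and the endo ortho path does not hold: in rising order of the barrier in electronic energy above the separated molecules at ωB97M-V/def2-TZVP//B3LYP-D3(BJ)/def2-SVP in the gas phase: the endo ortho path, 23.3 kcal/mol; the endo meta path, 25.6 kcal/mol; the exo ortho path, 26.7 kcal/mol; the exo meta path, 27.8 kcal/mol.

I want the transition states behind those barriers, one path at a time. The charges are IAO charges and the bond orders are of Wiberg's kind, in the IAO basis, at B3LYP-D3(BJ)/def2-SVP. I take the endo ortho path. C5-C8 stands at 42% of its change in bond order at the transition state of the endo ortho path, and C6-O7 stands at 47% of its change in bond order. At the transition state of the endo ortho path, C6-O7 and C5-C8 are about equally far along. I move to its exo partner. C5-C8 stands at 40% of its change in bond order at the transition state of the exo ortho path, and C6-O7 stands at 48% of its change in bond order. Now the meta pairing, endo form. C6-C8 stands at 46% of its change in bond order at the transition state of the endo meta path, and C5-O7 stands at 43% of its change in bond order. At the transition state of the endo meta path, C6-C8 and C5-O7 are about equally far along. Its exo form remains. C6-C8 stands at 44% of its change in bond order at the transition state of the exo meta path, and C5-O7 stands at 43% of its change in bond order. C6-C8 and C5-O7 are about equally far along at the transition state of the exo meta path. Where do the four transition states stand on the path? The transition state is central in all four paths.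

Now the charges, one endo path from each pairing. On the diene ends I note -0.22 e on C5 at the transition state of the endo ortho path and -0.10 e on C6. The aldehyde atoms carry 0.16 e on C8 and -0.42 e on O7. The meta pairing needs its own reading. Its diene ends carry -0.28 e on C6 at the transition state of the endo meta path and -0.04 e on C5. Its aldehyde atoms carry 0.15 e on C8 and -0.43 e on O7.

What about the product side? I take the four reaction energies one at a time. I begin with a reaction energy of -24.2 kcal/mol in electronic energy between the separate, relaxed molecules of the two sides at ωB97M-V/def2-TZVP//B3LYP-D3(BJ)/def2-SVP in the gas phase on the endo ortho path. Next comes a reaction energy of -25.7 kcal/mol in electronic energy between the separate, relaxed molecules of the two sides at ωB97M-V/def2-TZVP//B3LYP-D3(BJ)/def2-SVP in the gas phase on the exo meta path. Then I have a reaction energy of -25.5 kcal/mol in electronic energy between the separate, relaxed molecules of the two sides at ωB97M-V/def2-TZVP//B3LYP-D3(BJ)/def2-SVP in the gas phase on the endo meta path. The fourth is a reaction energy of -24.9 kcal/mol in electronic energy between the separate, relaxed molecules of the two sides at ωB97M-V/def2-TZVP//B3LYP-D3(BJ)/def2-SVP in the gas phase on the exo ortho path.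

One more set of barriers belongs to the same geometries. I note a barrier on the endo ortho path of 16.9 kcal/mol in electronic energy above the separated molecules at B3LYP-D3(BJ)/def2-SVP in the gas phase. Beside it I put a barrier on the endo meta path of 19.9 kcal/mol in electronic energy above the separated molecules at B3LYP-D3(BJ)/def2-SVP in the gas phase.

Back to the main barriers, pair by pair. The series shows a range of 4.5 kcal/mol between the lowest and the highest value of the barrier in electronic energy above the separated molecules at ωB97M-V/def2-TZVP//B3LYP-D3(BJ)/def2-SVP in the gas phase in the series. The barrier in electronic energy above the separated molecules at ωB97M-V/def2-TZVP//B3LYP-D3(BJ)/def2-SVP in the gas phase of the endo ortho path lies 4.5 kcal/mol below that of the exo meta path. The barrier in electronic energy above the separated molecules at ωB97M-V/def2-TZVP//B3LYP-D3(BJ)/def2-SVP in the gas phase of the endo ortho path lies 3.4 kcal/mol below that of the exo ortho path. I close on the two endo paths. The endo ortho path is favoured over the endo meta path, of the paths computed, and the barrier in electronic energy above the separated molecules at ωB97M-V/def2-TZVP//B3LYP-D3(BJ)/def2-SVP in the gas phase of the endo ortho path lies 2.3 kcal/mol below that of the endo meta path.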